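In the step `CC[N+:2](=[CH2:5])[O-:7].N#CC[CH:4]=[CH2:1]>>CC[N:2]1[CH2:5][C@@H:4](CC#N)[CH2:1][O:7]1`, which bonds change between the labelled atoms, and where does the barrier of this step stand among the steps of its class?

In `[CH2:5]=[N+:2]([O-:7])CC` an ethyl group sits on N2 and two hydrogens sit on C5, while O7 is bonded to N2 alone. N2 carries the formal positive charge and O7 the formal negative charge; N2 is joined to C5 by a double bond and to O7 by a single bond. In `[CH2:1]=[CH:4]CC#N` the double bond joins C4 to C1. C1 is a methylene end with two hydrogens, and C4 bears one hydrogen and a cyanomethyl group, so a methylene carbon stands next to C4 and the cyano group stands on that carbon.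

As drawn, from left to right, this step is a 1,3-dipolar cycloaddition of a nitrone to an alkene.

The nitrone brings the chain C5, N2, O7 to the step, and the alkene brings C4 and C1. Two bonds form. C5-C4 forms between the methylene end of the nitrone and the substituted carbon of the alkene, and O7-C1 forms between the oxygen and the terminal carbon of the alkene. C5-N2 drops to a single bond, and C4-C1 drops to a single bond. N2-O7 is drawn as a single bond on both sides of the arrow. The transition state is endo, and at the saddle point the reacting atoms form a ring of five atoms.

The product `CC[N:2]1[CH2:5][C@@H:4](CC#N)[CH2:1][O:7]1` holds a new ring of five atoms, closed by the new carbon-carbon and carbon-oxygen bonds; it carries no formal charges, N2 bears the ethyl group, and C4 bears the cyanomethyl group and one hydrogen, with the configuration as drawn.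

Gas phase, electronic energies, barriers from the separated molecules; the geometries come from B3LYP-D3(BJ)/def2-SVP. This step's barrier reads 6.7 kcal/mol at B3LYP-D3(BJ)/def2-SVP and 11.6 kcal/mol at B3LYP-D3(BJ)/def2-TZVP, a move by +4.9 kcal/mol. Among the 299 steps of its class computed alike the median move is +5.5 kcal/mol; between +4.3 kcal/mol and +6.6 kcal/mol lie eight of ten: this step lies inside that span. Add the class's median to a barrier at B3LYP-D3(BJ)/def2-SVP: in eight of ten or more of these steps the sum lay within 1.2 kcal/mol of the barrier at B3LYP-D3(BJ)/def2-TZVP; on a next step of the class allow for as much. Tried on this step: 12.2 kcal/mol expected, 11.6 kcal/mol found at B3LYP-D3(BJ)/def2-TZVP: off by 0.6 kcal/mol, inside the allowance.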